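`[H]/N=[C:6](\C[C:4](N)=[O:9])[C:7](=O)O`

Which bonds have to be made and broken among C4, C6, C7 and O9 in `[H]/N=[C:6](\C[C:4](N)=[O:9])[C:7](=O)O>>[H]/N=[C:6]1\C[C:4]1(N)[O:9][C:7](=O)O`, and how high is the barrier of the step? What changes in this step is this: a carbon-carbon bond forms, a carbon-oxygen bond forms, a carbon-carbon bond breaks and a carbon-oxygen double bond becomes a single bond; the class of this step holds steps that start from one molecule, taken from two public data sets and computed anew, that share one pattern of such changes with it. Membership goes by the changing bonds and by which of them share an atom, not by what else the molecule bears; the largest member has 10 non-hydrogen atoms.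

The reactant is an open chain of four carbon atoms, with a carboxylic acid group at one end and a primary amide group at the other. C7 is the acid carbon and bears a carbonyl oxygen and a hydroxyl group. C6 is the imine carbon: it carries the imine nitrogen with its one hydrogen, and it is joined to C7 and to a methylene carbon. That methylene carbon links it to C4, the amide carbon, which bears an amino group and the carbonyl oxygen O9. C4-C6 forms between the amide carbon and the imine carbon, which share the methylene carbon as neighbour. C7-C6 breaks, and C7-O9 forms, placing the acid carbon on the amide oxygen. C4-O9 drops to a single bond. At the saddle point C4, C6, C7 and O9 form a ring of four atoms. The product has a new three-membered carbon ring, made of C4, C6 and the methylene carbon. In it C4 bears the amino group and O9, and O9 links the ring to C7 as a monoester of carbonic acid.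

Both barriers are electronic energies in the gas phase, counted from the minimum at the reactant end of the path, on geometries from B3LYP-D3(BJ)/def2-SVP. At M06-2X/def2-TZVP this step's barrier is 91.8 kcal/mol, at ωB97M-V/def2-TZVP 92.8 kcal/mol: a move by +1.0 kcal/mol. Of its class 119 steps are computed alike: for them that move has a median of +0.6 kcal/mol, and eight of ten lie between -1.3 kcal/mol and +2.0 kcal/mol: this step lies inside that span. The class moves by +0.6 kcal/mol in the median, by less than its allowance; on a single step the median may help or not; the barrier at ωB97M-V/def2-TZVP of a next step computed alike is estimated by its barrier at M06-2X/def2-TZVP with the class's median added, give or take 1.9 kcal/mol: of the steps counted, eight of ten or more bear that out. This step's own barriers, 91.8 kcal/mol at M06-2X/def2-TZVP and 92.8 kcal/mol at ωB97M-V/def2-TZVP, differ by 1.0 kcal/mol; the sum with the median, 92.4 kcal/mol, is 0.4 kcal/mol off, within the allowance. The 119 steps counted include this step.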